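`C[C:7](=[O:5])[C@@H:9](c1ccncc1)[SiH3:8]>>C/[C:7]([O:5][SiH3:8])=[CH:9]\c1ccncc1`

`C[C:7](=[O:5])[C@H:9](C1CCCC1)[SiH3:8]>>C/[C:7]([O:5][SiH3:8])=[CH:9]\C1CCCC1`

Each of the two reactions drawn here, read from left to right, is a 1,3-shift of a silyl group from carbon to oxygen.

The single change between the two structures is the group on C9: a 4-pyridyl ring in the 4-pyridyl member and a cyclopentyl ring in the cyclopentyl member. The 4-pyridyl ring is a six-membered ring with one nitrogen atom, joined to C9 through the carbon opposite that nitrogen. The cyclopentyl ring is a saturated ring of five carbons, joined to C9 through one of them. Each reactant is a methyl ketone: C7 carries a methyl group, the carbonyl oxygen O5 and C9. Besides the varied ring, C9 carries one hydrogen and the silyl group, bound through Si8, which makes C9 a stereocentre. In both reactions the Si8-O5 bond forms and the Si8-C9 bond breaks. C9-C7 rises to a double bond, and C7-O5 drops to a single bond. The varied group therefore sits directly on C9, an atom that loses its bond to silicon. Each product is a silyl enol ether: O5 links the silyl group to C7, C7 keeps its methyl group, and C9 retains its hydrogen and its ring.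

One set of geometries, from B3LYP-D3(BJ)/def2-SVP, serves both levels; the barriers are given in electronic energy, in the gas phase; two barriers that lie 1.0 kcal/mol or less apart count as too close to call; for either member a barrier is the height above the reactant at its lowest located minimum.

The barriers at B3LYP/def2-SVP are 25.0 kcal/mol for the 4-pyridyl member and 28.6 kcal/mol for the cyclopentyl member: the two lie 3.6 kcal/mol apart, and the 4-pyridyl member has the lower barrier.

The 4-pyridyl member's barrier stands at 26.4 kcal/mol and the cyclopentyl member's at 30.2 kcal/mol at B3LYP-D3(BJ)/def2-SVP; the gap is 3.8 kcal/mol, and the lower barrier is the 4-pyridyl member's.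

Going from B3LYP/def2-SVP to B3LYP-D3(BJ)/def2-SVP, the barrier of the 4-pyridyl member moves by +1.4 kcal/mol, that of the cyclopentyl member by +1.6 kcal/mol; the gap, the cyclopentyl member's barrier less the 4-pyridyl member's, goes from +3.6 kcal/mol to +3.8 kcal/mol: a move of 0.2 kcal/mol.

Taking the counted pairs of the class together, 196 pairs of 185 reactions, the sizes of the moves have these medians: 0.7 kcal/mol for a barrier, 0.5 kcal/mol for a gap; for eight of ten gaps the move is 1.2 kcal/mol or less; among the 139 pairs with a called gap at B3LYP/def2-SVP the order is the same at B3LYP-D3(BJ)/def2-SVP for 109, the other way round for 2 and too close to call for 28; this pair is among those counted.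

Turning to a further pair of the class, the gap at B3LYP-D3(BJ)/def2-SVP is estimated as the gap at B3LYP/def2-SVP, plus or minus 1.2 kcal/mol in eight cases of ten; against a gap's 0.5 kcal/mol, a barrier's own median move is 0.7 kcal/mol: more, but not twice as much; the 1.2 kcal/mol comes from the spread of the gaps' moves and says nothing of the error of either level.

The gap of this pair moves by 0.2 kcal/mol, which lies within the 1.2 kcal/mol that covers eight cases of ten; the pair's order holds: the 4-pyridyl member has the lower barrier at B3LYP/def2-SVP and at B3LYP-D3(BJ)/def2-SVP.

How often such an estimate holds was counted on some computed cases of the class; for further cases it may hold less often.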